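Start with the drawing, `C1C[C:8](=[O+:9][O-:6])C1.CC(=O)CC[SH:5]>>CC(=O)CC[S:5][C:8]1([O:9][OH:6])CCC1`, and look at what sits on the named atoms. The molecule `[O-:6][O+:9]=[C:8]1CCC1` is built on a four-membered carbon ring. One ring carbon, C8, carries a double bond to O9. What about the charges? O9 bears a formal positive charge, and O6, the terminal oxygen bonded to it, bears a formal negative one. And the partner? You are looking at `CC(=O)CC[SH:5]`, a thiol: S5 carries H5, and a two-carbon chain separates S5 from the ketone group. The step drawn here, read from left to right, is an addition of the S-H bond of a single thiol molecule across a carbonyl oxide, computed in the gas phase.

What is new on the product side? You find one molecule, `CC(=O)CC[S:5][C:8]1([O:9][OH:6])CCC1`, and it has two new bonds: C8-S5 forms, and O6-H5 forms. What is gone? S5-H5 breaks, and C8-O9 drops to a single bond. Now look at C8 again: it has four single bonds in the product, with S5 and O9 on the same carbon. The two oxygens make up a hydroperoxide group, in which O9 is the oxygen on C8 and O6 is the one carrying the former H5. S5 is now a sulfide sulfur, the link between the chain and C8. What has become of the formal charges on O9 and O6? The product as drawn carries none.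

The geometries, the harmonic frequencies and the energies all come from one level, B3LYP-D3(BJ)/def2-SVP in the gas phase; the class is one in which two molecules become one; a reaction energy here is the product side's energy less the reactant side's, taken between the separate, relaxed molecules of the two sides; free energies are for ideal gases at 298.15 K, each species at 1 atm; the entropy term of a correction is minus that temperature times the change of entropy, so a loss of entropy gives it a plus sign. The correction of this step is +18.7 kcal/mol: its reaction energy is -52.0 kcal/mol in electronic energy and -33.3 kcal/mol in free energy. The entropy term alone comes to +14.5 kcal/mol: the product is one molecule where two moved and turned freely, and that motion is now vibration; the remaining +4.2 kcal/mol of the correction comes from zero-point energy and thermal enthalpy. Whatever the class, over 30,148 computed steps in which two molecules become one, the largest with 28 non-hydrogen atoms, the median correction is +18.1 kcal/mol, four in five from +16.0 kcal/mol to +19.8 kcal/mol; so the rule by the count of molecules reads, for a step of no known class: its electronic reaction energy plus 18.1 kcal/mol, with 2.1 kcal/mol as the margin. That count is mostly of cycloadditions, though, and a whole class of any kind can lie outside its margin, often at about 15 kcal/mol. The 92 steps counted for this class have their median correction at +17.8 kcal/mol, and four in five of the corrections lie between +17.0 kcal/mol and +19.1 kcal/mol; this step's own correction lies inside that range. With the class known, add 17.8 kcal/mol to a further step's electronic reaction energy to get the one in free energy, with a margin of 1.3 kcal/mol, and at least four in five of the counted corrections lie that near the median; the two margins come from how far the corrections scatter; the error of the level itself is in neither. For this step the count of molecules alone leads to -33.9 kcal/mol, the calculation to -33.3 kcal/mol: a gap of 0.6 kcal/mol, inside the count's margin of 2.1 kcal/mol. Worked with the class's median, -52.0 kcal/mol plus 17.8 kcal/mol comes to -34.2 kcal/mol, which lies 0.9 kcal/mol from the computed -33.3 kcal/mol, inside the class's margin of 1.3 kcal/mol; on this step the rule by the count of molecules is the closer of the two.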